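Let us write the step on the board, `C(#Cc1ccccc1)c1ccc(s1)[CH:11]=[O:2].C1[N:8]([C@@H](CC1)[C:3](=O)[OH:5])/[CH:6]=[CH:10]/C>>C(c1ccccc1)#Cc1ccc([C@@H:11]([C@H:10](/[CH:6]=[N+:8]2/CCC[C@H]2[C:3](=O)[O-:5])C)[OH:2])s1`, and name what has to change. C11-C10 forms, O2-H5 forms, and H5-O5 breaks. C10 is the enamine carbon that bears the methyl group, and C11 is the aldehyde carbon on the sulfur ring. In the reactants H5 is bonded to O5 of the acid group; in the product it is bonded to O2, and O5 carries the negative charge. C6-C10 falls to a single bond, N8-C6 becomes a double bond, and O2-C11 falls to a single bond, so N8 carries a positive charge in the product. In kind, the step is an addition of a proline enamine to an aldehyde. All of this belongs to one saddle point, and we ask how high it stands. Is there one number for that, or several? Which kind of energy do we quote, and counted from where?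

We need a convention on the board: the scale is gas-phase electronic energy, from the separate molecules, unless said otherwise. A neural network potential named OrbMol v2 supplied both energies and geometries. The calculation gives the saddle point a barrier of 9.2 kcal/mol, in electronic energy, above the separated molecules. The path was traced from one starting conformer.

Now we leave the bare electronic energy and turn to free energy. In the treatment of low modes after Grimme, each vibration's entropy lies between that of a harmonic oscillator and that of a free rotor, the softer the vibration the closer to the rotor, while zero-point energy and enthalpy stay harmonic. In free energy (1 atm, 298 K, low modes after Grimme), the barrier counted from the separate molecules lies 14.8 kcal/mol higher than in electronic energy. The saddle point now carries a barrier of 24.0 kcal/mol, in free energy, above the separate molecules.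

Our next question: from where do we count, the separate molecules or the pair that they form when they lie against each other? From the complex of the two partners the electronic barrier is 9.4 kcal/mol higher than from the isolated molecules. The saddle point then carries a barrier of 18.6 kcal/mol, in electronic energy, above the complex of the two partners. Free energy gives it a barrier of 19.2 kcal/mol, in free energy, above the two partners' complex.

We turn to the product side. The step has a reaction energy of 4.2 kcal/mol, in electronic energy, between the path's two minima (a count that starts at the reactant complex). The potential mimics ωB97M-V in def2-TZVPD. To match DFT on similar steps, the energy of the saddle point was lowered by three tenths of a kcal/mol. Zero-point energy is not part of the electronic energies, and a hydrogen moves in this step.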